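Notes to self on this step: `C[Si](C)(C)C/[CH:4]=[CH:1]/[CH:5]=[CH2:6].N#C[C:3]#[CH:2]>>C[Si](C)(C)C[C@@H:4]1[CH:1]=[CH:5][CH2:6][C:3](C#N)=[CH:2]1`.

On seeing these structures, the forecaster thought the trimethylsilylmethyl group on C4 would act as a mild electron donor and the cyano group on C3 would withdraw electron density. The step drawn here, read from left to right, is a Diels-Alder reaction with an alkyne as the dienophile. Partner A is `[CH2:6]=[CH:5]/[CH:1]=[CH:4]/C[Si](C)(C)C`, which bears C1, C4, C5 and C6, and partner B is `[CH:2]#[C:3]C#N`, which bears C2 and C3.

First, what the drawing gives. C4 and C6 are the ends of the four-carbon chain, with C1 and C5 in the middle. The silicon group hangs on C4 through a methylene, the cyano group sits on C3, and C2 carries only hydrogen. C6-C3 and C4-C2 are the two new bonds, and they close a six-membered ring. C5-C1 rises to a double bond, C6-C5 and C1-C4 drop to single bonds, and C3-C2 goes from triple to double as drawn. In the product, C4 sits between C1 and C2, and C3 sits between C6 and C2.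

Back to the forecast. The forecaster reasoned that the triple bond would be polarised, with the unsubstituted end C2 as the more electron-poor site. It reasoned that the donor would raise the density most at the remote end C6, so the matched pairing would put C6 on C2. This step joins C4 to C2 and C6 to C3. That mismatch should cost some barrier, but the polarisation of both partners should still ease the reaction against the unsubstituted parent case. The forecaster judged the barrier from those two opposing effects.

For the geometry, the forecaster reasoned that each partner would bring one strong and one weak coefficient to each forming bond, and it expected the two distances to differ slightly. The silylmethyl group should hinder approach at C4 and stretch C4-C2 somewhat. C6 should be unhindered and carry the largest density of the diene, so C6-C3 should be the slightly shorter of the two. The forecaster expected the overall bonding to sit between reactants and product with no strong bias, so the transition state should be central.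

Now the calculation, starting with the frontier orbitals. It places the HOMO of partner A at -5.9 eV at B3LYP-D3(BJ)/def2-SVP and the LUMO of partner B at -1.7 eV at B3LYP-D3(BJ)/def2-SVP. The gap from the HOMO of partner A to the LUMO of partner B at B3LYP-D3(BJ)/def2-SVP, 4.2 eV, is smaller than the gap from the HOMO of partner B to the LUMO of partner A at B3LYP-D3(BJ)/def2-SVP, 7.9 eV.

Energies next, and one convention for them: here the level is ωB97M-V/def2-TZVP//B3LYP-D3(BJ)/def2-SVP in the gas phase, energies are told in enthalpy and a barrier is measured from the separated molecules, save where something else is named. Over the whole step there is a -61.2 kcal/mol reaction energy at ωB97M-V/def2-TZVP//B3LYP-D3(BJ)/def2-SVP in the gas phase, in enthalpy, between the separate, relaxed molecules of the two sides. The climb to the transition state comes to an 18.6 kcal/mol barrier at ωB97M-V/def2-TZVP//B3LYP-D3(BJ)/def2-SVP in the gas phase, in enthalpy, above the separated molecules. The blind forecast of 19.0 kcal/mol for the barrier in enthalpy above the separated molecules at ωB97M-V/def2-TZVP//B3LYP-D3(BJ)/def2-SVP in the gas phase came out 0.4 kcal/mol too high, which counts as a hit.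

Along the path the bonds change in one stage. On to the forming bonds: the optimised structure has C6-C3 at 2.43 Å at the transition state. The forecast of 2.22 Å for C6-C3 came out 0.21 Å too short. The other forming bond stands at C4-C2 at 2.16 Å. The forecast of 2.28 Å for C4-C2 came out 0.12 Å too long, which counts as a hit. The guess that C6-C3 would be the shorter forming bond does not hold: C4-C2 is the shorter at the transition state. The product end of the path has C6-C3 at 1.51 Å at the product end of the path and C4-C2 at 1.50 Å.

For the look of the transition state, the charges are IAO charges and the bond orders are of Wiberg's kind, in the IAO basis, at B3LYP-D3(BJ)/def2-SVP. The saddle point carries a bond order of 0.23 for C6-C3 at the transition state and a bond order of 0.35 for C4-C2. In the old diene chain the calculation has a bond order of 1.33 for C5-C1, a bond order of 1.60 for C6-C5 and a bond order of 1.47 for C1-C4. Partner B shows a bond order of 2.38 for C3-C2. C6-C3 has made 23% of its change in bond order, and C4-C2 has made 34% of its change in bond order. The two forming bonds have made 28% of their change in bond order on average. The blind forecast that the transition state would be central does not hold: this is an early transition state.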